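Which groups sit on or next to the reacting atoms? The step is drawn as `Br[C:7](=[CH2:1])[CH:4]=[O:8].CCO[CH:5]=[CH2:9]>>CCO[C@@H:5]1[O:8][CH:4]=[C:7](Br)[CH2:1][CH2:9]1`. As drawn, from left to right, this step is a hetero-Diels-Alder reaction of a heterodiene with an alkene.

What is each molecule? The first, `[CH2:1]=[C:7](Br)[CH:4]=[O:8]`, is an unsaturated aldehyde. Its chain of reacting atoms runs C1, C7, C4, O8, from a methylene end to the carbonyl oxygen, and bromine sits on C7. The second, `[CH2:9]=[CH:5]OCC`, is ethyl vinyl ether. The ethoxy group sits on C5, and C9 is a methylene end. The product, `CCO[C@H:5]1[CH2:9][CH2:1][C:7](Br)=[CH:4][O:8]1`, is a single molecule, a dihydropyran: a ring of six atoms with O8 as its one ring oxygen.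

Which bonds are new on the product side? Two bonds form. C1-C9 joins the two methylene ends, and O8-C5 joins the carbonyl oxygen to the carbon that bears the ethoxy group.

Which bonds are gone? No bond is lost outright. C1-C7 drops to a single bond, C4-O8 drops to a single bond, C9-C5 drops to a single bond, and C7-C4 rises to a double bond.

What sits at the reacting atoms on the product side? C5 carries two oxygens, O8 and that of the ethoxy group, and it is a stereocentre, drawn with one configuration. The bromine stands on a ring double bond, at its C7 end, and O8 stands on the C4 end.

Both reaction energies are differences between the separate, relaxed molecules of the two sides, product side less reactant side; in this class two molecules become one; a single level serves throughout, B3LYP-D3(BJ)/def2-SVP in the gas phase, for geometries and harmonic frequencies too; each species counts as an ideal gas at 1 atm, 298.15 K. This step's reaction energy: -36.2 kcal/mol in electronic energy, -17.5 kcal/mol in free energy; the correction is +18.7 kcal/mol. The entropy term alone comes to +14.4 kcal/mol: the product is one molecule where two moved and turned freely, and that motion is now vibration; beside the entropy term stands +4.3 kcal/mol of zero-point energy and thermal enthalpy. Whatever the class, over 22,021 computed steps in which two molecules become one, the largest with 28 non-hydrogen atoms, the corrections centre on a median of +18.1 kcal/mol, with four in five between +16.1 kcal/mol and +19.7 kcal/mol; without a class to go by, the estimate is the electronic reaction energy plus 18.1 kcal/mol, give or take 2.0 kcal/mol. That margin comes from the classes counted, most of them cycloadditions, and does not hold for every class: many steps that join two molecules add only about 15 kcal/mol. Narrowed to this class (174 counted steps) the median correction is +19.1 kcal/mol and four in five fall between +18.3 kcal/mol and +19.8 kcal/mol; this step lies inside that range. The class's rule gives a further step's reaction energy in free energy as its electronic reaction energy plus 19.1 kcal/mol, give or take 0.8 kcal/mol, that range's farthest reach from its median; such a margin covers the correction alone and says nothing of how accurate either reaction energy is. Worked on this step, the rule by the count of molecules gives -18.1 kcal/mol; computed: -17.5 kcal/mol; 0.6 kcal/mol apart, inside the count's margin of 2.0 kcal/mol. By the class's median, -36.2 kcal/mol plus 19.1 kcal/mol, the estimate for this step is -17.1 kcal/mol: a gap of 0.4 kcal/mol to the computed -17.5 kcal/mol, inside the class's margin of 0.8 kcal/mol; the nearer estimate is the class's.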